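What happens in this step, and what does its barrier come to when the same structures are computed in two different ways?

Let us begin with what sits on the reacting atoms in the step as drawn: `O=[N+]([O-])c1ccc([C:6]#[N+:1][N-:9][C:4](c2ccccc2)=[O:8])cc1>>O=[N+]([O-])c1ccc(-[c:6]2[o:8][c:4](-c3ccccc3)[n:9][n:1]2)cc1`. The step drawn here, read from left to right, is a ring closure of an N-acyl nitrile imine to a 1,3,4-oxadiazole.

Read the left-hand molecule as an open chain of five atoms, in the sequence C6, N1, N9, C4, O8. C6 stands at one end of that chain. It bears a phenyl ring, and that ring carries a nitro group para to C6. C6 is joined to N1 by a triple bond. N1 carries a formal positive charge, and its neighbour N9 carries a formal negative charge. N9 is joined to C4 by a single bond. C4 bears a second phenyl ring, this one with no substituent, and it holds O8 by a double bond. O8 is the other end of the chain and bears nothing further. Neither C6 nor C4 carries a hydrogen, and N9 carries none either.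

Now compare the two ends of the chain across the arrow. C6 and O8 are unbonded on the left and bonded on the right: C6-O8 is the one bond that forms, and no bond breaks. Three bonds change their order in the same step. C6-N1, a triple bond on the left, is a double bond on the right. N9-C4 rises to a double bond. C4-O8 drops to a single bond.

What is new on the right is a five-membered ring, closed through oxygen, with the two phenyl rings on its two carbons. N1 and N9 carry no formal charge there.

Geometries from B3LYP-D3(BJ)/def2-SVP; on them electronic energies in the gas phase, barriers from the reactant at its lowest located minimum. 8.0 kcal/mol at M06-2X/def2-TZVP, 4.7 kcal/mol at ωB97M-V/def2-TZVP: this step's barrier moves by -3.3 kcal/mol between the two. The 49 steps of its class computed alike show -3.3 kcal/mol in the median for that change, eight of ten between -3.6 kcal/mol and -3.2 kcal/mol: this step lies inside that span. In eight of ten or more of these steps the class's median, added to the barrier at M06-2X/def2-TZVP, gave the barrier at ωB97M-V/def2-TZVP to within 0.3 kcal/mol: on a next step of the class computed alike allow for that much. For this step too the sum came within the allowance: 4.7 kcal/mol, 0.0 kcal/mol from its barrier at ωB97M-V/def2-TZVP; without the median added the miss is 3.3 kcal/mol; this step is one of the 49 steps counted.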